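On the ketone, `CC(=O)[C:3](C)=[CH2:2]`, all the substitution sits on one end of the carbon-carbon double bond. C3 carries a methyl group and an acetyl group, and the other end, C2, is a plain methylene end with two hydrogens. The carbonyl carbon of the acetyl group is bonded directly to C3, so the carbon-oxygen double bond stands one atom away from the reacting carbons.

The other molecule, `[CH:1]#[N+:7][NH-:9]`, is a chain of three atoms. C1 carries one hydrogen and is joined by a triple bond to N7, which has a formal positive charge and carries no group. N7 is joined by a single bond to N9, which carries one hydrogen and a formal negative charge. Neither end of the chain carries a carbon group, and the two formal charges cancel.

The two molecules join end to end in one step. The new bond C1-C3 forms between the carbon of the chain and the substituted carbon of the ketone, and the new bond N9-C2 forms between the end nitrogen and the methylene end. In the same step, C3-C2 drops to a single bond and C1-N7 drops from a triple to a double bond.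

The product, `CC(=O)[C@@:3]1(C)[CH:1]=[N:7][NH:9][CH2:2]1`, is a five-membered ring of three carbons and two neighbouring nitrogens. Going round it, the order is C3, C1, N7, N9, C2 and back to C3. C1 keeps its hydrogen, N9 keeps its hydrogen and C2 keeps both of its own. No formal charge remains. The methyl and acetyl groups both stay on C3, which now has four carbon neighbours and is a stereocentre, and the acetyl group is unchanged.

33 reactions that we have computed ourselves make up a card of this reaction's class: each, as drawn, a 1,3-dipolar cycloaddition of a nitrile imine to an alkene, each with a path that joins its two ends; all of them are computed here along the path that bonds the substituted carbon of the alkene to the carbon end of the dipole, and pair a nitrile imine with a 1,1-disubstituted alkene, allene, a doubly activated cyclic alkene or a doubly activated open-chain alkene. Energies are electronic energies at ωB97M-V/def2-TZVP//B3LYP-D3(BJ)/def2-SVP in the gas phase; a barrier counts from the separated molecules. The card's barriers have a median of 7.8 kcal/mol; eight of ten lie between 3.4 kcal/mol and 11.7 kcal/mol. With each member left out in turn, the median of the others misses its barrier by 3.2 kcal/mol on the mean and comes within two kcal/mol for 39% of them. This reaction's own estimate, made without it, is 8.0 kcal/mol. Its calculated barrier is 5.9 kcal/mol. This barrier lies inside the span in which eight of ten of the card's barriers lie. The estimate missed by 2.1 kcal/mol, too high; that is smaller than the card's mean error of 3.2 kcal/mol. At the saddle point, C1-C3: between 2.29 Å and 2.45 Å in eight of ten of the card's reactions, 2.34 Å by the card's estimate, 2.36 Å in the calculation; N9-C2: between 2.18 Å and 2.43 Å in eight of ten of the card's reactions, 2.36 Å by the card's estimate, 2.30 Å in the calculation. Judged by how far the bond changes have come, the transition state is early.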